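How high a climb stands between these two structures? `COC(=O)c1ccc([CH2:1][C:8][O:6]C)cc1>>COC(=O)c1ccc(/[CH:1]=[CH:8]/[O:6]C)cc1`

As drawn, from left to right, this step is a 1,2-shift of hydrogen in a singlet carbene.

For me a step starts with the drawing: what is attached to what, and what has to move. On the left, C8 has only two neighbours, C1 and O6, and O6 carries a methyl group. C8 holds no hydrogen. C1 holds two hydrogens, H1 among them, and it is attached to a benzene ring with the ester group across the ring. On the right, the former H1 sits on C8, and the second hydrogen stays on C1. One bond forms, H1-C8, and one breaks, H1-C1. C1-C8 rises to a double bond. The ring and the ester group undergo no bond change as drawn.

That leaves several open questions. Where does H1 stand at the top of the path? How much does the oxygen on C8 take part? What charge does the moving hydrogen carry? And where does the step end?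

Take the hydrogen's position. The two ends of the path have H1-C1 at 1.11 Å at the reactant end of the path and H1-C8 at 1.09 Å at the product end of the path. Between them stand lengths of 1.32 Å for H1-C8 and 1.33 Å for H1-C1 at the transition state. Charges are IAO charges and bond orders are Wiberg bond orders in the IAO basis, at B3LYP-D3(BJ)/def2-SVP.

How far has each bond come at that point? H1-C1 has covered 51% of the way to its product bond order at the transition state, and H1-C8 has covered 46% of the way to its product bond order. The structure has H1-C8 with a bond order of 0.45 and H1-C1 with a bond order of 0.45. The two bonds share a synchronicity of 0.95 at the transition state. This is a central transition state, and the path has a single stage.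

And the oxygen on C8, with its neighbouring carbon? The optimised structure has O6-C8 with a bond order of 1.21 at the transition state, beside C1-C8 with a bond order of 1.38.

Now the charge on the atom in transit, and on the carbon that takes it up. The hydrogen carries 0.13 e on H1 at the reactant end of the path and 0.23 e on H1 at the transition state. The receiving carbon carries 0.00 e on C8 at the reactant end of the path and -0.11 e on C8 at the transition state.

That brings us back to the opening question, the one I care about when deciding whether such a species is worth worrying over. The level is ωB97M-V/def2-TZVP//B3LYP-D3(BJ)/def2-SVP in the gas phase and the energies are given in electronic energy, unless something else is named; a barrier is counted from the minimum at the reactant end of the path. The calculation gives a 20.3 kcal/mol barrier in electronic energy above the minimum at the reactant end of the path at ωB97M-V/def2-TZVP//B3LYP-D3(BJ)/def2-SVP in the gas phase.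

Where does the step end? It finishes with a reaction energy in electronic energy between the minima at the two ends of the path at ωB97M-V/def2-TZVP//B3LYP-D3(BJ)/def2-SVP in the gas phase that comes to -50.2 kcal/mol.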